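Start with what you can read off the drawing. Take the isopropyl member: `CC(C)[N:7]1[C:9](=[O:1])[C:5](=O)[CH:3]=[C:4]1c1ccccc1>>CC(C)/[N:7]=[C:4](\c1ccccc1)[CH:3]=[C:5]=O.[C-:9]#[O+:1]`. The ring has five atoms. N7 carries the isopropyl group, C9 carries O1, C5 carries a second carbonyl oxygen, and C4 carries the phenyl group. Which bonds go? N7-C9 breaks and C9-C5 breaks, and C9 leaves with O1 as carbon monoxide. In the drawn product N7-C4 rises to a double bond, C3-C4 drops to a single bond, C5-C3 rises to a double bond and C9-O1 rises to a triple bond. C5 ends as a ketene carbon.

What is changed? Only the group on N7: the pentafluorophenyl member is `[O:10]=[C:5]1[CH:3]=[C:4](c2ccccc2)[N:7](c2c(F)c(F)c(F)c(F)c2F)[C:9]1=[O:1]`. N7 is an atom that loses a bond in this step, N7-C9, and the new group stands directly on it.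

What would you expect from these structures alone? The forecaster reasoned that an isopropyl group would leave the nitrogen lone pair free to delocalize into the C9 carbonyl, and that N7-C9 would stay strong. The forecaster argued that a pentafluorophenyl group would pull density off the nitrogen and weaken that amide character. It expected the fluorinated reactant to sit higher in its well, with less to lose on the way up. The pentafluorophenyl member should then have the lower barrier, and the gap should stay limited since the ketene-forming change at C5 would be common to both members.

Now the energies. What follows is electronic energy at ωB97M-V/def2-TZVP on geometries from B3LYP-D3(BJ)/def2-SVP in the gas phase wherever nothing else is named, with each barrier counted from the minimum at the reactant end of the path. The blind forecast that the pentafluorophenyl member would have the lower barrier holds: the barrier in electronic energy above the minimum at the reactant end of the path at ωB97M-V/def2-TZVP//B3LYP-D3(BJ)/def2-SVP in the gas phase for the pentafluorophenyl member, 38.1 kcal/mol, is lower than that for the isopropyl member, 43.2 kcal/mol. On the size of the gap, the blind forecast of 3.0 kcal/mol for the gap by which the pentafluorophenyl member would lie below the other, both barriers taken in electronic energy above the minimum at the reactant end of the path at ωB97M-V/def2-TZVP//B3LYP-D3(BJ)/def2-SVP in the gas phase, came out 2.1 kcal/mol too small. With the group on N7 changed, the barrier in electronic energy above the minimum at the reactant end of the path at ωB97M-V/def2-TZVP//B3LYP-D3(BJ)/def2-SVP in the gas phase of the pentafluorophenyl member lies 5.1 kcal/mol below that of the isopropyl member.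

What do the two transition states look like? Bond orders are Wiberg bond orders in the IAO basis, at B3LYP-D3(BJ)/def2-SVP. The bond to ask about is N7-C9, on the atom that carries the changed group. Next comes C9-C5, the other bond that breaks. Here the two members are about the same in the mean share of their change in bond order that the two breaking bonds have made, the share of its change in bond order that N7-C9 has made, the share of its change in bond order that C9-C5 has made and the synchronicity, all at the transition state. And where do they stand on the path? The transition state is late in both members.

Where does each step end? The reaction energy in electronic energy between the minima at the two ends of the path at ωB97M-V/def2-TZVP//B3LYP-D3(BJ)/def2-SVP in the gas phase for the isopropyl member, 28.1 kcal/mol, is higher than that for the pentafluorophenyl member, 22.2 kcal/mol.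

How do the barriers look on the geometry's own footing? For this the calculation has a 44.8 kcal/mol barrier in electronic energy above the minimum at the reactant end of the path at B3LYP-D3(BJ)/def2-SVP in the gas phase for the isopropyl member. Beside it stands a 38.9 kcal/mol barrier in electronic energy above the minimum at the reactant end of the path at B3LYP-D3(BJ)/def2-SVP in the gas phase for the pentafluorophenyl member.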